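`C[B@@H-:4](C1CCCC1)[N+:3](C)=[CH2:6]`

Notes to self on this one. Bonds to make and break: H4-C6 forms and B4-H4 breaks, in `C[B@@H-:4](C1CCCC1)[N+:3](C)=[CH2:6]>>C[B:4](C1CCCC1)[N:3](C)[CH3:6]`. The step drawn here, read from left to right, is a hydride shift from boron to carbon in the Lewis adduct of a borane and an imine. The step starts from the Lewis adduct of the borane and the imine, and the B-N bond stays; the saddle point and the path are computed here for that adduct alone, in the gas phase.

Reading the left side atom by atom. B4 carries a methyl group, a cyclopentyl group, H4 and N3, and it bears the formal negative charge. N3 bears the formal positive charge and carries a methyl group and B4, and it is double-bonded to C6, a methylene end. So H4 starts on boron, and C6 starts with two hydrogens of its own.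

On the right side, B4 still has its methyl group, its cyclopentyl group and N3, and H4 is gone from it. Boron is now neutral with three substituents. N3 is neutral too and carries a methyl group, B4 and C6. C6 holds the former H4 and has become a second methyl group on N3. C6-N3 drops to a single bond. Counting what C6 holds: on the left two hydrogens and N3 by a double bond, on the right three hydrogens and N3 by a single bond.

Conventions for these notes: the level is B3LYP-D3(BJ)/def2-SVP in the gas phase, the energies are given in electronic energy and a barrier is counted from the minimum at the reactant end of the path, unless something else is named. One more note to self: charges are IAO charges and bond orders are Wiberg bond orders in the IAO basis.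

Three things to pin down for this step: where the saddle point sits on the path, how far the two bonds have come there, and how high it stands.

Where does the transition state lie? The transition state lies at 25% of the stretch of the path in which the bonds change. How far have H4-C6 and B4-H4 come there in bond order? The two forming and breaking bonds have made 17% of their change in bond order at the transition state, on average: by that measure (under 40% early, over 60% late) it is early; where it lies on the way, in per cent of the stretch, is another measure. How high is the climb? The computed path has a barrier that comes to 29.5 kcal/mol in electronic energy above the minimum at the reactant end of the path at B3LYP-D3(BJ)/def2-SVP in the gas phase. Right beside it stands a barrier that comes to 28.9 kcal/mol in electronic energy above the minimum at the reactant end of the path at ωB97M-V/def2-TZVP//B3LYP-D3(BJ)/def2-SVP in the gas phase.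

The path runs in one stage.

Now H4 and its two partners, C6 and B4: 25% of the way along the stretch of the path in which the bonds change, the electronic energy at B3LYP-D3(BJ)/def2-SVP in the gas phase lies 29.5 kcal/mol above the minimum at the reactant end of the path; H4-C6 measures 1.90 Å (bond order 0.12), B4-H4 measures 1.28 Å (0.74). Then H4-C6 and B4-H4 once more: 76% of the way along that stretch, the energy lies at 8.1 kcal/mol; H4-C6 measures 1.15 Å (bond order 0.78), B4-H4 measures 1.70 Å (0.13). The point at 76% of that stretch is not the path's end: its energy stands 41.7 kcal/mol above the minimum at the product end of the path. The step as a whole has a reaction energy that comes to -33.6 kcal/mol in electronic energy between the minima at the two ends of the path at B3LYP-D3(BJ)/def2-SVP in the gas phase.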